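As drawn, the furan `COC[c:8]1[cH:3][cH:2][cH:6]o1` carries a methoxymethyl group on C8, one of the two ring carbons next to the ring oxygen; the other, C6, bears only hydrogen, as do C2 and C3 between them. The partner `C[N:9]=[O:5]` is a nitrogen-oxygen double bond with a methyl group on N9 and nothing further on O5. In the product `COC[C@@:8]12[CH:3]=[CH:2][C@@H:6](O1)[N:9](C)[O:5]2` the nitrogen is attached at the unsubstituted carbon and the oxygen at the substituted one. C6-N9 forms and C8-O5 forms. Inside the former furan, C6-C2 drops to a single bond, C3-C8 drops to a single bond, and C2-C3 rises to a double bond, while N9-O5 drops to a single bond. At the saddle point the reacting atoms form a ring of six atoms, in the exo arrangement. The whole step, with labels, is `COC[c:8]1o[cH:6][cH:2][cH:3]1.C[N:9]=[O:5]>>COC[C@:8]12O[C@H:6]([CH:2]=[CH:3]1)[N:9](C)[O:5]2`.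

The saddle point and the minima on both sides were optimised at B3LYP-D3(BJ)/def2-SVP, and the other levels are single points on those structures. How high is the barrier, and how much does that number depend on the level named beside it? How does the reaction energy respond to the same change? A convention is needed for what comes next: barriers are counted from the separated molecules; unless something else is named they are given in electronic energy, in the gas phase, at B3LYP-D3(BJ)/def2-SVP.

The shifts come before the absolute values. With the other small basis set, in electronic energy in the gas phase, the change from B3LYP-D3(BJ)/def2-SVP to B3LYP/6-31G(d)//B3LYP-D3(BJ)/def2-SVP raises the barrier, counted from the separated molecules, by 4.9 kcal/mol (this shift includes the effect of dropping the dispersion correction). For the triple-zeta single point, in electronic energy in the gas phase, the change from B3LYP-D3(BJ)/def2-SVP to B3LYP-D3(BJ)/def2-TZVP//B3LYP-D3(BJ)/def2-SVP raises the barrier, counted from the separated molecules, by 4.3 kcal/mol.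

As for the absolute values of this addition, the barrier in electronic energy above the separated molecules in the gas phase, always with the saddle point and the minima on both sides as optimised at B3LYP-D3(BJ)/def2-SVP, comes to 14.0 kcal/mol at B3LYP-D3(BJ)/def2-SVP, 18.8 kcal/mol at B3LYP/6-31G(d) and 18.2 kcal/mol at B3LYP-D3(BJ)/def2-TZVP.

The balance between the two sides of the step is treated separately. At the geometry's own level the calculation returns a reaction energy in electronic energy between the separate, relaxed molecules of the two sides at B3LYP-D3(BJ)/def2-SVP in the gas phase that comes to -6.3 kcal/mol. The first single point yields a reaction energy in electronic energy between the separate, relaxed molecules of the two sides at B3LYP/6-31G(d)//B3LYP-D3(BJ)/def2-SVP in the gas phase that comes to -1.4 kcal/mol. The remaining single point has a reaction energy in electronic energy between the separate, relaxed molecules of the two sides at B3LYP-D3(BJ)/def2-TZVP//B3LYP-D3(BJ)/def2-SVP in the gas phase that comes to -0.5 kcal/mol. Outside that comparison, ωB97M-V/def2-TZVP, which benchmarks usually find more accurate, gives this step a barrier of 19.8 kcal/mol and a reaction energy of -9.1 kcal/mol on the same geometries.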